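Bonds to make and break in `CC[C:7](CC=O)([CH2:4]C)[S@:5](C)=[O:2]>>CC/[C:7](CC=O)=[CH:4]/C.C[S:5][OH:2]`: H4-O2 forms, H4-C4 breaks and C7-S5 breaks. As drawn, from left to right, this step is a sulfoxide syn elimination.

I read the atoms one at a time. S5 carries a methyl group and O2, and it is bonded to C7. C7 also holds an ethyl group, a chain that ends in an aldehyde, and C4. C4 holds a methyl group, and H4 is one of its two hydrogens. So S5 and C4 are both bonded to C7, and O2 and H4 belong to the same molecule. H4 ends on O2. S5 keeps O2, and S5-O2 drops to a single bond. C4-C7 rises to a double bond. The alkene product is `C/C=C(/CC)CC=O`, and the sulfur product is `CSO`.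

I fix one set of structures: the saddle point and the minima on both sides, optimised at B3LYP-D3(BJ)/def2-SVP in the gas phase. Every other level is a single point on those structures. How high is the saddle point at the level that found it? How high at each of the others? Where do the products land? The drawing cannot tell me.

What follows is electronic energy at B3LYP-D3(BJ)/def2-SVP in the gas phase, with each barrier counted from the reactant at its lowest located minimum, wherever nothing else is named. For this elimination, the calculation gives a 21.5 kcal/mol barrier at B3LYP-D3(BJ)/def2-SVP in the gas phase, in electronic energy, above the reactant at its lowest located minimum. I move to the single points. The opening one yields a 23.1 kcal/mol barrier at B3LYP/6-31G(d)//B3LYP-D3(BJ)/def2-SVP in the gas phase, in electronic energy, above the reactant at its lowest located minimum. The next one has a 30.2 kcal/mol barrier at M06-2X/6-31G(d)//B3LYP-D3(BJ)/def2-SVP in the gas phase, in electronic energy, above the reactant at its lowest located minimum. The remaining one comes out with a 28.3 kcal/mol barrier at ωB97X-D/6-311+G(d,p)//B3LYP-D3(BJ)/def2-SVP in the gas phase, in electronic energy, above the reactant at its lowest located minimum.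

Now the end of the step, with `CCC(CC)(CC=O)[S@](C)=O` on one side and the two products on the other. The optimised structures carry a reaction energy of 9.6 kcal/mol at B3LYP-D3(BJ)/def2-SVP in the gas phase, in electronic energy, between the separate, relaxed molecules of the two sides. I keep the same order of single points. The opening one yields a reaction energy of 1.7 kcal/mol at B3LYP/6-31G(d)//B3LYP-D3(BJ)/def2-SVP in the gas phase, in electronic energy, between the separate, relaxed molecules of the two sides. The next one has a reaction energy of 11.2 kcal/mol at M06-2X/6-31G(d)//B3LYP-D3(BJ)/def2-SVP in the gas phase, in electronic energy, between the separate, relaxed molecules of the two sides. The remaining one comes out with a reaction energy of 7.3 kcal/mol at ωB97X-D/6-311+G(d,p)//B3LYP-D3(BJ)/def2-SVP in the gas phase, in electronic energy, between the separate, relaxed molecules of the two sides.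

Back to the saddle point. I set each single point against the level of the geometry, in that same order. I take the opening shift. From B3LYP-D3(BJ)/def2-SVP to B3LYP/6-31G(d)//B3LYP-D3(BJ)/def2-SVP the barrier, counted from the reactant at its lowest located minimum, rises by 1.6 kcal/mol; both barriers are in electronic energy in the gas phase. Now the second. From B3LYP-D3(BJ)/def2-SVP to M06-2X/6-31G(d)//B3LYP-D3(BJ)/def2-SVP the barrier, counted from the reactant at its lowest located minimum, rises by 8.7 kcal/mol; both barriers are in electronic energy in the gas phase. And the third. From B3LYP-D3(BJ)/def2-SVP to ωB97X-D/6-311+G(d,p)//B3LYP-D3(BJ)/def2-SVP the barrier, counted from the reactant at its lowest located minimum, rises by 6.8 kcal/mol; both barriers are in electronic energy in the gas phase. Outside that comparison, ωB97M-V/def2-TZVP, which benchmarks usually find more accurate, gives this step a barrier of 33.5 kcal/mol and a reaction energy of +14.5 kcal/mol on the same geometries.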